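A: Start from `CN1[C@H:6]([C:3]#[N:5])[C@@H:2]1[CH3:8]`. It is a three-membered ring of a nitrogen, C6 and C2. The ring nitrogen bears a methyl group, C6 bears the cyano group C3-N5, and C2 bears the methyl group C8, one of whose hydrogens is H8.

B: And the product?

A: `CN([CH:6]=[C:3]=[NH:5])[CH:2]=[CH2:8]`, an open chain. The ring bond C2-C6 breaks. C8-H8 breaks and N5-H8 forms, so H8 travels from the methyl carbon to the cyano nitrogen. C8-C2 rises to a double bond, and C6-C3 rises to a double bond. The triple bond C3-N5 becomes a double bond in the drawing.

B: Which atoms take part at the saddle point?

A: H8, C8, C2, C6, C3 and N5. At the saddle point these reacting atoms form a ring of six.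

B: Then the open questions. How high is the barrier, and by how much does the number move when the level changes while the structures stay put?

A: The convention comes before any energy: what follows is electronic energy at B3LYP-D3(BJ)/def2-SVP in the gas phase wherever nothing else is named, with each barrier counted from the minimum at the reactant end of the path.

B: Go on with the barriers.

A: The calculation gives them side by side: with the saddle point and the minima on both sides kept as optimised at B3LYP-D3(BJ)/def2-SVP, the barrier in electronic energy above the minimum at the reactant end of the path in the gas phase comes to 53.8 kcal/mol at B3LYP/def2-SVP, 59.7 kcal/mol at M06-2X/def2-TZVP and 52.4 kcal/mol at B3LYP-D3(BJ)/def2-SVP.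

B: What about the reaction energies?

A: For the geometry's own level the calculation gives a reaction energy of 16.3 kcal/mol in electronic energy between the minima at the two ends of the path at B3LYP-D3(BJ)/def2-SVP in the gas phase. Next comes a reaction energy of 16.9 kcal/mol in electronic energy between the minima at the two ends of the path at B3LYP/def2-SVP//B3LYP-D3(BJ)/def2-SVP in the gas phase. The third value is a reaction energy of 23.2 kcal/mol in electronic energy between the minima at the two ends of the path at M06-2X/def2-TZVP//B3LYP-D3(BJ)/def2-SVP in the gas phase.

B: Now the shifts of the barrier, in the same order of levels.

A: For the same functional, the calculation says that going from B3LYP-D3(BJ)/def2-SVP to B3LYP/def2-SVP//B3LYP-D3(BJ)/def2-SVP, in electronic energy in the gas phase, raises the barrier, counted from the minimum at the reactant end of the path, by 1.5 kcal/mol.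

B: And for the other functional with its own basis set?

A: There the calculation says that going from B3LYP-D3(BJ)/def2-SVP to M06-2X/def2-TZVP//B3LYP-D3(BJ)/def2-SVP, in electronic energy in the gas phase, raises the barrier, counted from the minimum at the reactant end of the path, by 7.3 kcal/mol.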